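The ring of atoms in which the bonds change is the subject of this case, and the reaction as drawn comes with it: `Clc1ccccc1/[CH:8]=[CH:6]/[CH2:1][O:5][C:9](C(Cl)(Cl)Cl)=[NH:2]>>Clc1ccccc1[C@H:8]([NH:2][C:9](C(Cl)(Cl)Cl)=[O:5])[CH:6]=[CH2:1]`. At the saddle point that ring has six atoms, N2, C9, O5, C1, C6 and C8, in that sequence, and in the calculation they lie roughly as in the chair form of cyclohexane. On the left stands the allylic imidate `N=C(OC/C=C/c1ccccc1Cl)C(Cl)(Cl)Cl`; on the right stands the amide `C=C[C@@H](NC(=O)C(Cl)(Cl)Cl)c1ccccc1Cl`. The step drawn here, read from left to right, is a [3,3]-sigmatropic rearrangement of an allylic imidate to an amide (the Overman type).

In the imidate, a chain runs from the aromatic ring through C8 and C6 to C1. A double bond joins C8 to C6, and the aromatic ring and C1 stand trans across it as drawn. O5 links C1 to C9, and C9 carries a double bond to N2, which bears one hydrogen.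

One bond forms and one breaks between the labelled atoms: N2-C8 forms, and O5-C1 breaks. The remaining bonds of the ring are redrawn as well. C9-O5 rises to a double bond, and N2-C9 drops to a single bond. On the carbon chain, C1-C6 rises to a double bond, and C6-C8 drops to a single bond. In the amide, O5 is therefore the carbonyl oxygen on C9, while N2 keeps its hydrogen and links C9 to C8. C1 and C6 now form a terminal vinyl group, with C1 as its methylene end, and that group hangs from C8.

The groups at the reacting atoms stay in place throughout the step. C8 bears the ortho-chlorophenyl group and one hydrogen at both ends of the step, and the chlorine stands on the ring carbon next to the one joined to C8. C9 bears the trichloromethyl group on both sides of the arrow. C6 carries one hydrogen and C1 carries two, and neither has a further substituent. In the drawn amide, C8 holds four different groups, namely the aromatic ring, N2, C6 and hydrogen, and it is drawn with one configuration.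

A bond's progress is the share made of its change in Wiberg bond order from end to end of the path; the energies, electronic, in the gas phase, at B3LYP-D3(BJ)/def2-SVP, count from the minimum at the reactant end of the path. The step has a barrier of 28.5 kcal/mol and a reaction energy of -14.2 kcal/mol. The saddle point in numbers: N2-C8 2.25 Å (bond order 0.27) and O5-C1 2.06 Å (bond order 0.31). At the saddle point the two forming and breaking bonds have come 47% of their way on the mean; its class, 221 steps computed alike, has a median of 44%, with eight of ten from 41% to 47%: this step lies at the upper edge of that span, within a point of its end. These steps split at their median reaction energy, -20.4 kcal/mol: the more downhill half has its saddle points at a median of 43%, the other half at 46%: 3 points apart, the more downhill half the less far along, but step by step the tie is weak (a correlation of +0.46 between reaction energy and progress; under +0.50): in this class the two halves do not part clearly; this step is of the less downhill half. Three classes computed alike, in the order of their median reaction energies, each with that median and with the median of how far the bonds have come at its saddle points: a 1,3-dipolar cycloaddition of an azomethine ylide to an alkyne, 131 steps: -67.7 kcal/mol, 20%; this step's class, 221 steps: -20.4 kcal/mol, 44%; a ring opening of an aziridine to an azomethine ylide, 51 steps: -1.2 kcal/mol, 58%. Over the steps of this step's class the bond in N2-C8's place is the further along at the saddle point in 0 of every 100, the one in O5-C1's place in 94; in 6 the two are level or no call can be made; in this step O5-C1 is the further along. On a next step of this step's class allow for 3 points to either side of the class's median: eight of ten or more of its steps lie within that. At the more reliable ωB97M-V/def2-TZVP the median reaction energy for the ring opening of an aziridine to an azomethine ylide would be about +7 kcal/mol in place of -1.2 kcal/mol, so over half of the steps counted for it are uphill, not downhill.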